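`CC[C:9]#[N+:7][CH2-:5].C/[CH:8]=[CH:2]/C=O`

Two bonds have to be made here, C9-C2 and C5-C8, and it pays to check on the drawn structures what each of them joins. The first partner is `CC[C:9]#[N+:7][CH2-:5]`. It carries a methylene end, C5, with a formal negative charge, next to a positively charged N7, which is drawn with a triple bond to C9; C9 bears an ethyl group. The second partner is `C/[CH:8]=[CH:2]/C=O`. Its double bond C2-C8 has a methyl group on C8 and an aldehyde group on C2. The product is `CC[C:9]1=[N:7][CH2:5][C@H:8](C)[C@H:2]1C=O`, a five-membered ring in which the formal charges are gone, the C9-N7 triple bond has dropped to a double bond and the ring carbons C8 and C2 are joined by a single bond.

That much is bookkeeping. What remains open? How high is the barrier? Where on the path does the transition state lie? How long are the two new bonds there, and how much bonding do they already carry? And does the ring close in a single pass, or with a halt on the way?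

Before any number can be read, its terms have to be fixed. On the energies, barriers are counted from the complex of the two partners; unless something else is named they are given in electronic energy, in the gas phase, at B3LYP-D3(BJ)/def2-SVP. On the bonding, by bond order is meant the Wiberg bond order in the IAO basis, by charge the IAO charge.

The last question comes up at once, and the computed answer is that the path runs in one stage. There is then a single saddle point to locate, with the aldehyde's carbonyl group s-trans to the reacting double bond C2-C8. As for its place, the transition state lies at 35% of the stretch of the path in which the bonds change. What has to be known there is the distance between C9 and C2, the distance between C5 and C8, and the energy at that spot. In the calculation, 35% into the stretch of the path in which the bonds change, the electronic energy at B3LYP-D3(BJ)/def2-SVP in the gas phase stands at 5.0 kcal/mol above the complex of the two partners; C9-C2 is 2.56 Å long (bond order 0.13), C5-C8 is 2.49 Å long (0.24). A sceptic asks how such a position is to be classed, and the verdict is that judged by how far the bond changes have come, the transition state is early.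

The height of the climb is the next thing to pin down. The geometry's own method yields a barrier of 5.0 kcal/mol in electronic energy above the complex of the two partners at B3LYP-D3(BJ)/def2-SVP in the gas phase. Does a second method on the same geometry tell something else? It returns a barrier of 6.2 kcal/mol in electronic energy above the complex of the two partners at ωB97M-V/def2-TZVP//B3LYP-D3(BJ)/def2-SVP in the gas phase.

Beyond the saddle point the question is when each new bond reaches the midpoint of its change. For the bond at the methylene end, C5-C8 is half changed at 51% of the stretch of the path in which the bonds change. For the other, C9-C2 is half changed at 67% of that stretch.

One further look is worth taking, past both of these marks, at the same two distances, their bond orders and the energy: 75% into the stretch of the path in which the bonds change, the electronic energy at B3LYP-D3(BJ)/def2-SVP in the gas phase stands at 21.5 kcal/mol below the complex of the two partners; C9-C2 is 2.13 Å long (bond order 0.57), C5-C8 is 1.75 Å long (0.86).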